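What happens along the path of the step `C[C:10]([CH3:3])=[CH:8][C-:1](C)[N+:9]#[C:4]c1ccc(C#N)cc1>>C[C:10](=[CH2:3])/[CH:8]=[C:1](C)\[N:9]=[CH:4]\c1ccc(C#N)cc1`, and how high is its barrier?

The step drawn here, read from left to right, is a [1,6] shift of hydrogen from a methyl group, cis to the dipole on the far carbon of the vinyl group, to the nitrile carbon of a C-vinyl nitrile ylide, giving a 2-azatriene.

At the reactant end of the path stands `C[C:10]([CH3:3])=[CH:8][C-:1](C)[N+:9]#[C:4]c1ccc(C#N)cc1`. C10 carries two methyl groups, and C3 is the carbon of one of them, with H3 among its three hydrogens. C10 is double-bonded to C8, which bears one hydrogen. C8 is joined to C1, and C1 carries a methyl group and the formal negative charge. C1 is joined to N9, which carries the formal positive charge and is triply bonded to C4. C4 holds a benzene ring with a cyano group on it. The chain therefore runs C3, C10, C8, C1, N9, C4, and the two carbons at its ends are the ones that exchange H3.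

The other end of the path is `[CH2:3]=[C:10](C)/[CH:8]=[C:1](C)\[N:9]=[CH:4]\c1ccc(C#N)cc1`. Here C3 is a methylene end on C10, and C4 carries the former H3 and the benzene ring. N9 stands between C1 and C4, with a double bond to C4, and no atom carries a formal charge. Reading the two drawings against each other, H3-C4 forms and H3-C3 breaks. In the same step, C3-C10 rises to a double bond, C10-C8 drops to a single bond and C8-C1 rises to a double bond.

For the energies, the level is B3LYP-D3(BJ)/def2-SVP in the gas phase, the energies are given in electronic energy and a barrier is counted from the minimum at the reactant end of the path, unless something else is named. For the bonds, the bond orders are of Wiberg's kind, in the IAO basis.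

The atoms to look at on the way are H3, C3 and C4. At 50% of the stretch of the path in which the bonds change, the electronic energy at B3LYP-D3(BJ)/def2-SVP in the gas phase is 8.5 kcal/mol above the minimum at the reactant end of the path, with H3-C4 at 1.63 Å (bond order 0.20), H3-C3 at 1.17 Å (0.73).

Where does the transition state lie? 61% of the stretch of the path in which the bonds change lies before the transition state.

How high is the saddle point? The calculation gives a barrier of 9.9 kcal/mol above the minimum at the reactant end of the path, in electronic energy at B3LYP-D3(BJ)/def2-SVP in the gas phase. Alongside it stands a barrier of 13.7 kcal/mol above the minimum at the reactant end of the path, in electronic energy at ωB97M-V/def2-TZVP//B3LYP-D3(BJ)/def2-SVP in the gas phase.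

Is this an early, a central or a late transition state? Early or late is judged here by the bond orders: on average the two forming and breaking bonds have come 42% of their way at the transition state (early under 40%, late over 60%), which makes it central; the place on the way, in per cent of the stretch, is a second measure. Along the path the bonds change in one stage.

The atoms to look at next are again H3, C3 and C4. At 99% of the stretch of the path in which the bonds change, the electronic energy at B3LYP-D3(BJ)/def2-SVP in the gas phase is 5.7 kcal/mol below the minimum at the reactant end of the path, with H3-C4 at 1.10 Å (bond order 0.87), H3-C3 at 1.99 Å (0.04). At 99% of that stretch the path is not yet at its end: the energy there lies 13.8 kcal/mol above the minimum at the product end of the path. The step as drawn has a reaction energy that comes to -19.5 kcal/mol between the minima at the two ends of the path, in electronic energy at B3LYP-D3(BJ)/def2-SVP in the gas phase.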